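I look at what sits on the reacting atoms in `C/[CH:3]=[CH:2]/[CH:8]=[CH2:1].Fc1ccccc1C[CH:5]=[O:9]>>C[C@H:3]1[CH:2]=[CH:8][CH2:1][O:9][C@@H:5]1Cc1ccccc1F`. C3 carries a methyl group. C1 is a bare methylene end. C2 and C8 stand in the middle of the diene chain. C5 is the aldehyde carbon, and it carries a methylene group that leads to a fluorophenyl ring. O9 is the aldehyde oxygen.

Now I commit to the bonds. C3-C5 forms. C1-O9 forms. C5-O9 drops to a single bond. C3-C2 drops to a single bond. C8-C1 drops to a single bond. C2-C8 rises to a double bond. I count the product ring as drawn: C1, C8, C2, C3, C5 and O9, six atoms.

The step drawn here, read from left to right, is a hetero-Diels-Alder reaction of a diene with a heterodienophile.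

What height should I look for? The forecaster judged the aldehyde a weak partner for this diene. It reasoned that no withdrawing group stood on C5 and that no acid polarised the carbonyl. That weakness should show in the barrier.

And the overall energy? The forecaster reasoned that two pi bonds were traded for a carbon-carbon sigma bond and a carbon-oxygen sigma bond. It expected a downhill step. Losing the strong carbonyl pi bond should make the step less downhill than an all-carbon one. The new ring should also carry some eclipsing.

Now I need real energies, and I fix their terms. Unless something else is named, an energy here is an electronic energy at ωB97M-V/def2-TZVP on geometries from B3LYP-D3(BJ)/def2-SVP in the gas phase and a barrier is counted from the separated molecules.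

I take the barrier next. The calculation lands on a 25.8 kcal/mol barrier in electronic energy above the separated molecules at ωB97M-V/def2-TZVP//B3LYP-D3(BJ)/def2-SVP in the gas phase.

The blind forecast of 27.0 kcal/mol for the barrier in electronic energy above the separated molecules at ωB97M-V/def2-TZVP//B3LYP-D3(BJ)/def2-SVP in the gas phase came out 1.2 kcal/mol too high, which counts as a hit.

I keep the geometries and swap the method. One set of structures, the saddle point and the minima on both sides as optimised at B3LYP-D3(BJ)/def2-SVP, gives a barrier in electronic energy above the separated molecules in the gas phase of 19.4 kcal/mol at B3LYP-D3(BJ)/def2-SVP, 23.8 kcal/mol at M06-2X/6-311+G(d,p), 17.8 kcal/mol at PBE0-D3(BJ)/def2-SVP and 25.8 kcal/mol at ωB97M-V/def2-TZVP.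

I take the shifts one at a time. In electronic energy in the gas phase, the change from B3LYP-D3(BJ)/def2-SVP to M06-2X/6-311+G(d,p)//B3LYP-D3(BJ)/def2-SVP raises the barrier, counted from the separated molecules, by 4.4 kcal/mol.

Then the second comparison. In electronic energy in the gas phase, the change from B3LYP-D3(BJ)/def2-SVP to PBE0-D3(BJ)/def2-SVP//B3LYP-D3(BJ)/def2-SVP lowers the barrier, counted from the separated molecules, by 1.6 kcal/mol.

Where does the step lead? The step has a reaction energy that comes to -22.8 kcal/mol in electronic energy between the minima at the two ends of the path at B3LYP-D3(BJ)/def2-SVP in the gas phase.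

The same path has a reaction energy that comes to -25.3 kcal/mol in electronic energy between the minima at the two ends of the path at ωB97M-V/def2-TZVP//B3LYP-D3(BJ)/def2-SVP in the gas phase.

I also find a reaction energy that comes to -27.1 kcal/mol in electronic energy between the separate, relaxed molecules of the two sides at ωB97M-V/def2-TZVP//B3LYP-D3(BJ)/def2-SVP in the gas phase.

The blind forecast of -20.0 kcal/mol for the reaction energy in electronic energy between the separate, relaxed molecules of the two sides at ωB97M-V/def2-TZVP//B3LYP-D3(BJ)/def2-SVP in the gas phase came out 7.1 kcal/mol too high.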